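The bonds to be made and broken are those of the labelled reaction `Fc1ccccc1[NH2+:1][BH3-:6].C[C:5](C(F)(F)F)=[O:9]>>Fc1ccccc1[NH:1][BH2:6].C[C@H:5](C(F)(F)F)[OH:9]`. As drawn, from left to right, this step is a transfer of two hydrogens from an amine borane to a carbonyl group. Two bonds form, H1-O9 and H6-C5, and two break, H1-N1 and B6-H6. The carbonyl bond C5-O9 drops to a single bond. The bond between B6 and N1 is drawn as a single line on both sides of the arrow. H1 passes from nitrogen to oxygen, and H6 passes from boron to carbon. The two departing hydrogens stand on neighbouring atoms of the amine borane, N1 and B6, and their new partners are neighbouring atoms of the ketone, O9 and C5.

The amine borane is `Fc1ccccc1[NH2+:1][BH3-:6]`. Its nitrogen N1 bears a formal positive charge and four substituents: H1, another hydrogen, the boron B6 and an aryl group. B6 bears a formal negative charge and three hydrogens, of which H6 is the one that moves. The two formal charges cancel, and the molecule as a whole is neutral. The aryl group is a fluorophenyl group, a six-membered carbon ring with one fluorine. The ring carbon that bears the fluorine stands next to the ring carbon bonded to N1.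

The ketone is `C[C:5](C(F)(F)F)=[O:9]`. C5 is its carbonyl carbon, joined to O9 by the double bond, and it bears a methyl group and a trifluoromethyl group. O9 has no substituent besides C5.

On the right of the arrow stand two neutral molecules. In `Fc1ccccc1[NH:1][BH2:6]` N1 bears the fluorophenyl group, the unnamed hydrogen and B6, and B6 bears two hydrogens; neither atom carries a formal charge. In `C[C@H:5](C(F)(F)F)[OH:9]` C5 bears four substituents: the methyl group, the trifluoromethyl group, the former H6 and O9. This carbon is drawn with a defined configuration, and O9 with H1 is now a hydroxyl group, which makes this product a secondary alcohol.

At B3LYP-D3(BJ)/def2-SVP in the gas phase: electronic energies, counted from the complex of the two partners; a bond's progress is the share made of its change in Wiberg bond order between the path's two ends. The step has a barrier of 6.0 kcal/mol and a reaction energy of -26.0 kcal/mol. At the saddle point H1-O9 measures 1.46 Å (bond order 0.22), H6-C5 measures 1.43 Å (bond order 0.37), H1-N1 measures 1.10 Å (bond order 0.66) and B6-H6 measures 1.35 Å (bond order 0.55). On the mean the four forming and breaking bonds have come 32% of their way at the saddle point; the 97 steps of its class computed alike show a median of 38%, eight of ten between 35% and 41%: this step lies under the lower end of that span. Of these steps the half with a reaction energy of -15.3 kcal/mol or under has its saddle points at a median of 38%, the other half at 39%: within a point of each other: in this class the two halves do not part; this step is of the more downhill half. Beside two other classes computed alike, from the most downhill on, each with its median reaction energy and the median of how far the bonds have come at its saddle points: an addition of a singlet carbene to an alkyne (a cyclopropene forms), 45 steps: -66.8 kcal/mol, 26%; this step's class, 97 steps: -15.3 kcal/mol, 38%; an electrocyclic ring opening of a cyclobutenone to a vinylketene, 632 steps: -1.5 kcal/mol, 59%. Within 3 points of the median of this step's class: there lie eight of ten or more of its steps, and so much a next step of the class has to allow for.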